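`[CH:1]#[N+:7][S-:4].C[C:8](C)=[CH:5]c1ccc(Cl)cc1>>C[C:8]1(C)[CH:1]=[N:7][S:4][C@H:5]1c1ccc(Cl)cc1`

`[CH:1]#[N+:7][S-:4].C[C:8](C)=[CH:5]C=O>>C[C:8]1(C)[CH:1]=[N:7][S:4][C@@H:5]1C=O`

The two reactions drawn here belong to one class: read from left to right, each is a 1,3-dipolar cycloaddition of a nitrile sulfide to an alkene.

The one change between the two drawings stands on C5: the 4-chlorophenyl member has a 4-chlorophenyl group there, and the formyl member has a formyl group. The 4-chlorophenyl group is a benzene ring bonded to C5 through one ring carbon, with chlorine on the opposite ring carbon. The formyl group is an aldehyde carbon, bearing a hydrogen and a double-bonded oxygen, bonded straight to C5. One partner in both reactions is the nitrile sulfide, a three-atom chain: C1 carries one hydrogen and a triple bond to N7, N7 carries the positive charge, and S4 the negative one. The other partner is an alkene: C8 bears two methyl groups and is double-bonded to C5, which bears one hydrogen and the changed group. Two bonds form, C1-C8 and S4-C5. C8-C5 drops to a single bond, and C1-N7 is drawn double in the product. The changed group therefore sits on an atom that takes a new bond. Each product is a neutral five-membered ring of C1, N7, S4, C5 and C8, with C5 drawn as a stereocentre.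

No structure is optimised anew in the solvent model: the geometries are the gas-phase ones; no lower barrier is named where the two lie within 1.0 kcal/mol; both members' barriers are counted from the separated molecules; the barriers are told in electronic energy, all of them at B3LYP-D3(BJ)/def2-SVP.

In the gas phase, the 4-chlorophenyl member has a barrier of 6.1 kcal/mol and the formyl member one of 4.2 kcal/mol; the formyl member's is the lower by 1.9 kcal/mol.

In a conductor-like polarizable continuum model of toluene the calculation gives 7.2 kcal/mol for the 4-chlorophenyl member and 5.4 kcal/mol for the formyl member; between the two lies a gap of 1.8 kcal/mol, the formyl member being the lower.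

From the gas phase to the conductor-like model of toluene the 4-chlorophenyl member's barrier moves by +1.1 kcal/mol and the formyl member's by +1.2 kcal/mol; the gap, the formyl member's barrier less the 4-chlorophenyl member's, goes from -1.9 kcal/mol to -1.8 kcal/mol: a move of 0.1 kcal/mol.

For the 522 pairs counted in this class, which 364 reactions make up, 1.5 kcal/mol is the median size of a barrier's move and 0.3 kcal/mol that of a gap's; eight of ten gaps move by 0.6 kcal/mol or less; 284 of the pairs have a gap that is called in the gas phase: in the conductor-like model of toluene the order is kept in 258 of these, turned round in none and too close to call in 26; the count holds this pair too.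

As for a further pair of this class, the estimate of the gap in the conductor-like model of toluene is the gap in the gas phase, to within 0.6 kcal/mol in eight cases of ten; a barrier by itself moves by 1.5 kcal/mol in the median, at least twice as far as a gap (0.3 kcal/mol); what is counted is how the change of medium carries through a pair, not the error of the continuum model.

For this pair the gap's move is 0.1 kcal/mol: within the 0.6 kcal/mol of eight in ten; and the order stands: the lower barrier is the formyl member's in the gas phase and in the conductor-like model of toluene.

How often such an estimate holds was counted on some computed cases of the class; for further cases it may hold less often.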